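The ethyl member, `CC[C@@H:8](C)[c:1]1[n:9][o:2][c:6](=O)[o:3]1`, contains a five-membered ring. Its ring atoms run C1, N9, O2, C6, O3 and back to C1. The ring carbon C1 carries C8, which bears a hydrogen, a methyl group and the ethyl group. The reaction as drawn is `CC[C@@H:8](C)[c:1]1[n:9][o:2][c:6](=O)[o:3]1>>CC[C@@H:8](C)[N:9]=[C:1]=[O:3].O=[C:6]=[O:2]`. C8-N9 forms, while C8-C1, N9-O2 and C6-O3 break, and O2 leaves with C6 as carbon dioxide. The second member, `COC(=O)C[C@@H:8](C)[c:1]1[n:9][o:2][c:6](=O)[o:3]1`, has a (methoxycarbonyl)methyl group in place of the ethyl group. The varied group sits on C8, an atom that gains one bond and loses another, and its ester carbon stands one carbon away from C8.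

The forecaster pictured C8 sliding from C1 to an electron-poor N9 with some positive character building up on C8. It reasoned that the ester group would act by induction alone and should make C8 a poorer migrating group. The ethyl branch was thought to be mildly donating. The forecaster reasoned that breaking N9-O2 and C6-O3 would cost both members alike. It expected the ethyl member to have the lower barrier and guessed a definite gap.

What follows is electronic energy at ωB97M-V/def2-TZVP on geometries from B3LYP-D3(BJ)/def2-SVP in the gas phase wherever nothing else is named, with each barrier counted from the reactant at its lowest located minimum. On the order of the two barriers in the calculation, the blind forecast that the ethyl member would have the lower barrier holds: the barrier in electronic energy above the reactant at its lowest located minimum at ωB97M-V/def2-TZVP//B3LYP-D3(BJ)/def2-SVP in the gas phase for the ethyl member, 40.9 kcal/mol, is lower than that for the (methoxycarbonyl)methyl member, 43.3 kcal/mol. The blind forecast of 1.5 kcal/mol for the gap by which the ethyl member would lie below the other, both barriers taken in electronic energy above the reactant at its lowest located minimum at ωB97M-V/def2-TZVP//B3LYP-D3(BJ)/def2-SVP in the gas phase, came out 0.9 kcal/mol too small, which counts as a hit. Across the pair, the barrier in electronic energy above the reactant at its lowest located minimum at ωB97M-V/def2-TZVP//B3LYP-D3(BJ)/def2-SVP in the gas phase of the (methoxycarbonyl)methyl member lies 2.4 kcal/mol above that of the ethyl member.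

The bond orders are of Wiberg's kind, in the IAO basis, at B3LYP-D3(BJ)/def2-SVP. For the two bonds at C8, the atom that carries the change, at the transition state of the ethyl member, C8-N9 is less advanced than N9-O2, and at the transition state of the ethyl member, C8-C1 is less advanced than N9-O2. Beside the same two bonds, C6-O3 is further along than C8-N9 at the transition state of the ethyl member, and C6-O3 is further along than C8-C1 at the transition state of the ethyl member. The ester member comes next: N9-O2 is further along than C8-N9 at the transition state of the (methoxycarbonyl)methyl member, and at the transition state of the (methoxycarbonyl)methyl member, N9-O2 is further along than C8-C1. The ring bond to O3 gives the companion facts: at the transition state of the (methoxycarbonyl)methyl member, C6-O3 is further along than C8-N9, and at the transition state of the (methoxycarbonyl)methyl member, C8-C1 is less advanced than C6-O3. Along the path, the transition state is central in both members. Bond by bond, the two members are about the same in the C8-N9 distance, the C8-C1 distance, the N9-O2 distance, the C6-O3 distance, the share of its change in bond order that C8-N9 has made, the share of its change in bond order that C8-C1 has made, the share of its change in bond order that N9-O2 has made and the share of its change in bond order that C6-O3 has made, all at the transition state. At the end of the step, the reaction energy in electronic energy between the separate, relaxed molecules of the two sides at ωB97M-V/def2-TZVP//B3LYP-D3(BJ)/def2-SVP in the gas phase for the ethyl member, -37.0 kcal/mol, and that for the (methoxycarbonyl)methyl member, -36.4 kcal/mol, are about the same. For comparison, the barrier in electronic energy above the reactant at its lowest located minimum at B3LYP-D3(BJ)/def2-SVP in the gas phase for the (methoxycarbonyl)methyl member, 38.2 kcal/mol, is higher than that for the ethyl member, 36.8 kcal/mol.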